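`Fc1ccccc1[C:1]#[N+:3][S-:2].c1coc([CH:4]=[CH2:5])n1`

I start with the drawn structures. Both reactions use the same alkene, `[CH2:5]=[CH:4]c1ncco1`, with the oxazole ring on C4 and a plain methylene end at C5. The partner is a nitrile sulfide, with carbon C1, nitrogen N3 and sulfur S2 in a row: `Fc1ccccc1[C:1]#[N+:3][S-:2]` in one member and `COC(=O)C[C:1]#[N+:3][S-:2]` in the other. The one change sits on C1, an atom that takes on a new bond. One member carries a 2-fluorophenyl ring there, the other a (methoxycarbonyl)methyl group. C1-C4 forms and S2-C5 forms. C4-C5 drops to a single bond, and C1-N3 drops to a double bond as drawn. Each product holds a five-membered ring.

From these structures the forecaster expected the 2-fluorophenyl ring to conjugate with the carbon-nitrogen triple bond and stabilise the separated nitrile sulfide. It reasoned that this benefit would be partly lost at the transition state. The forecaster thought that the ortho fluorine would add a further cost close to the oxazole on C4. It reasoned that the ester-bearing methylene could not conjugate with the nitrile sulfide and would leave it the more reactive of the two. The forecaster concluded that the (methoxycarbonyl)methyl member would have the lower barrier, and it guessed the size of the gap.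

The level is ωB97M-V/def2-TZVP//B3LYP-D3(BJ)/def2-SVP in the gas phase and the energies are given in electronic energy, unless something else is named; a barrier is counted from the separated molecules. The blind forecast that the (methoxycarbonyl)methyl member would have the lower barrier holds: the barrier in electronic energy above the separated molecules at ωB97M-V/def2-TZVP//B3LYP-D3(BJ)/def2-SVP in the gas phase for the (methoxycarbonyl)methyl member, 2.6 kcal/mol, is lower than that for the 2-fluorophenyl member, 5.9 kcal/mol. On the size of the gap, the blind forecast of 2.0 kcal/mol for the gap by which the (methoxycarbonyl)methyl member would lie below the other, both barriers taken in electronic energy above the separated molecules at ωB97M-V/def2-TZVP//B3LYP-D3(BJ)/def2-SVP in the gas phase, came out 1.3 kcal/mol too small, which counts as a hit. With the group on C1 swapped, the barrier in electronic energy above the separated molecules at ωB97M-V/def2-TZVP//B3LYP-D3(BJ)/def2-SVP in the gas phase of the (methoxycarbonyl)methyl member lies 3.3 kcal/mol below that of the 2-fluorophenyl member.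

Now the transition states. The group that was changed sits on C1, and C1-C4 is the bond to ask about, then S2-C5 at the sulfur end. Side by side, the optimised structures have 2.29 Å for C1-C4 and 2.54 Å for S2-C5 at the transition state of the 2-fluorophenyl member against 2.27 Å for C1-C4 and 2.57 Å for S2-C5 at the transition state of the (methoxycarbonyl)methyl member. To see how far each bond has come, a bond order is the measure: the bond orders are of Wiberg's kind, in the IAO basis, at B3LYP-D3(BJ)/def2-SVP. The two members are about the same in the C1-C4 distance, the share of its change in bond order that C1-C4 has made and the share of its change in bond order that S2-C5 has made, all at the transition state. The transition state is early in both members.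

At the ring product, the reaction energy in electronic energy between the separate, relaxed molecules of the two sides at ωB97M-V/def2-TZVP//B3LYP-D3(BJ)/def2-SVP in the gas phase for the (methoxycarbonyl)methyl member, -53.1 kcal/mol, is lower than that for the 2-fluorophenyl member, -49.0 kcal/mol. One last check on the barriers: the barrier in electronic energy above the separated molecules at B3LYP-D3(BJ)/def2-SVP in the gas phase for the (methoxycarbonyl)methyl member, -2.0 kcal/mol, is lower than that for the 2-fluorophenyl member, 2.6 kcal/mol.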